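Student: For `O=[C:5]1[C@@H:3]2C[C@H](c3cccc(Cl)c3)[C@@H:6]([CH:4]=[CH:1]2)[O:7]1>>O=[C:5]=[O:7].Clc1cccc([C@H]2C[CH:3]=[CH:1][CH:4]=[CH:6]2)c1`, which bonds change, and how far does the barrier depend on the kind of calculation?

Tutor: C3-C5 and C6-O7 break, C3-C1, C4-C6 and O7-C5 each rise to a double bond, and C1-C4 drops to a single bond. As drawn, from left to right, this step is a retro-Diels-Alder loss of carbon dioxide from the bicyclic adduct of a 2-pyrone and an alkene. Look at the reactant, a bicyclic lactone with its bridgeheads at C3 and C6. Three bridges of two atoms each join these bridgeheads. C5 and O7 make up the lactone bridge, C1 and C4 make up the alkene bridge, and a methylene and a methine make up the saturated bridge. C3 bears one hydrogen and is bonded to the methylene. C6 bears one hydrogen and is bonded to the methine, which carries a meta-chlorophenyl group. C5 is the carbonyl carbon, bonded to its carbonyl oxygen, to O7 and to C3. O7 is the ring oxygen that links C5 to C6. On the product side stand two molecules. One is carbon dioxide, built from C5, O7 and the carbonyl oxygen. The other is a cyclohexadiene, a single six-membered carbon ring whose conjugated diene runs through C3, C1, C4 and C6, with C3 and C6 now alkene carbons. Counted from the reactant at its lowest located minimum: electronic energies, gas phase, geometries from B3LYP-D3(BJ)/def2-SVP throughout. Between B3LYP-D3(BJ)/def2-SVP and ωB97M-V/def2-TZVP this step's barrier moves by +7.6 kcal/mol: from 32.9 kcal/mol to 40.5 kcal/mol. The 244 steps of its class computed alike show +6.9 kcal/mol in the median for that change, eight of ten between +6.3 kcal/mol and +7.3 kcal/mol: this step lies over the upper end of that span. For a next step of this class computed alike, add the class's median to its barrier at B3LYP-D3(BJ)/def2-SVP and allow 0.6 kcal/mol either way for the barrier at ωB97M-V/def2-TZVP: it held in eight of ten or more of these steps. Taken as it is, this step's barrier at B3LYP-D3(BJ)/def2-SVP misses the one at ωB97M-V/def2-TZVP by 7.6 kcal/mol; with the median added the sum reads 39.8 kcal/mol and misses by 0.7 kcal/mol: outside the allowance. This step belongs to the 244 steps counted.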